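Bonds made and broken, read by their labels off `CC(=O)[C:4]#[N+:1][O-:7].C[C:6]#[C:9]CO>>CC(=O)[c:4]1[n:1][o:7][c:6](C)[c:9]1CO`. Two new bonds are needed: C4-C9 and O7-C6. Three bonds stay in place and change their order: N1-O7, C4-N1 and C9-C6.

I go through the atoms. In the nitrile oxide, C4 carries the acetyl group and is triply bonded to N1. N1 carries the formal plus charge and is bonded to O7, which carries the formal minus charge. In the alkyne, C6 carries a methyl group, C9 carries a hydroxymethyl group, and the two are triply bonded to each other. In the drawn product, C4, N1, O7, C6 and C9 make a ring of five atoms. The substituents stay where they were: acetyl on C4, methyl on C6, hydroxymethyl on C9. C4 is joined to C9, and O7 is joined to C6. That fixes the pairing as drawn.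

As drawn, from left to right, this step is a 1,3-dipolar cycloaddition of a nitrile oxide to an alkyne.

Three things are open. How high is the climb? Where on the path does the transition state lie? Do the two new bonds change together or one after the other? I take them as the path brings them, starting from the reactant end.

Now I need numbers, and I fix what they mean. Unless something else is named, an energy here is an electronic energy at B3LYP-D3(BJ)/def2-SVP in the gas phase, and a barrier is counted from the complex of the two partners. The bond orders are of Wiberg's kind, in the IAO basis.

I start with the place of the saddle point. The transition state comes at 19% of the stretch of the path in which the bonds change. At that point I look at the two gaps, C4-C9 and O7-C6, with their lengths and bond orders. 19% into the stretch of the path in which the bonds change, the electronic energy at B3LYP-D3(BJ)/def2-SVP in the gas phase stands at 14.9 kcal/mol above the complex of the two partners; C4-C9 is 2.31 Å long (bond order 0.23), O7-C6 is 2.47 Å long (0.15).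

I commit to the height now. The climb comes out as a 14.9 kcal/mol barrier in electronic energy above the complex of the two partners at B3LYP-D3(BJ)/def2-SVP in the gas phase. Beside it stands a 17.8 kcal/mol barrier in electronic energy above the complex of the two partners at ωB97M-V/def2-TZVP//B3LYP-D3(BJ)/def2-SVP in the gas phase. Where does that place the transition state on the way from one side to the other? Judged by how far the bond changes have come, the transition state is early.

Next I go on along the path, past the saddle point, and look at the same two bonds again. 51% into the stretch of the path in which the bonds change, the electronic energy at B3LYP-D3(BJ)/def2-SVP in the gas phase stands at 2.1 kcal/mol below the complex of the two partners; C4-C9 is 1.86 Å long (bond order 0.73), O7-C6 is 2.16 Å long (0.45). The point at 51% of that stretch is not the path's end: its energy stands 76.1 kcal/mol above the minimum at the product end of the path. The step carries a -78.2 kcal/mol reaction energy in electronic energy between the minima at the two ends of the path at B3LYP-D3(BJ)/def2-SVP in the gas phase.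

Do the two new bonds change together or one after the other? C4-C9 is half changed at 43% of the stretch of the path in which the bonds change, and O7-C6 is half changed at 61% of that stretch. Along the path O7-C6 lags behind C4-C9. And the shape of the path as a whole? The path runs in one stage.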